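I start from the drawing: `O=C(C(F)(F)F)[C:10]([CH:5]=[C:4]=[O:6])=[O:1].FC(F)(F)[CH:8]=[O:7]>>O=C(C(F)(F)F)[C:10]1=[CH:5][C:4](=[O:6])[O:7][C@@H:8](C(F)(F)F)[O:1]1`. The forecaster's first thought would be about roles. The forecaster reasoned that the chain O1, C10, C5, C4 would act as the four-atom part and that O7 and C8 of the aldehyde would act as the two-atom part.

The step drawn here, read from left to right, is a [4+2] cycloaddition of an alpha-oxoketene with a carbonyl compound to a 1,3-dioxin-4-one.

I read the drawing before anything else. C4 is the central ketene carbon and carries O6. C5 bears one hydrogen. C10 carries the ketone oxygen O1 and the trifluoroacetyl group. C8 is the aldehyde carbon and carries the trifluoromethyl group. O1-C8 forms. C4-O7 forms. That makes two new bonds. C10-C5 rises to a double bond. O1-C10 drops to a single bond. C5-C4 drops to a single bond. C8-O7 drops to a single bond. The product holds a six-membered ring. I commit to that reading.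

Now the forecaster's thinking. It reasoned that C4 was already strongly electrophilic. It reasoned that the trifluoroacetyl group would pull further density out of the chain and make C4 an even better acceptor. It thought that O7 would be the natural nucleophile of the aldehyde. It thought the trifluoromethyl group on C8 would dampen that donor ability somewhat. The forecaster judged O1 a weak nucleophile. It judged C8 a strongly activated carbon. It concluded that O7 reaching C4 would be the main interaction. C4-O7 should then be substantially formed at the transition state, and O1-C8 should trail behind it. The double activation should keep the barrier low. The forecaster expected an early transition state with only a small fraction of the geometric change achieved.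

Now the calculation. I want the saddle point itself. It carries a single imaginary frequency of 181i cm-1. The path has a single stage.

I take C4-O7 now. The optimised structure has C4-O7 at 2.07 Å at the transition state. The forecast of 1.75 Å for C4-O7 was 0.32 Å too short.

Now O1-C8. The saddle point shows O1-C8 at 2.06 Å. The forecast of 2.45 Å for O1-C8 was 0.39 Å too long.

I check the closed ring next. It has O1-C8 at 1.41 Å at the product end of the path and C4-O7 at 1.39 Å.

What does the motion across the saddle look like? C4-O7 makes up 66% of the stretching of the two forming bonds in the imaginary mode, and O1-C8 makes up 34% of the stretching of the two forming bonds in the imaginary mode.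

I need a scale for progress. By bond order is meant the Wiberg bond order in the IAO basis, by charge the IAO charge, at B3LYP-D3(BJ)/def2-SVP. The two new contacts show O1-C8 with a bond order of 0.23 at the transition state and C4-O7 with a bond order of 0.21. Around them in the chain stand C10-C5 with a bond order of 1.26, C5-C4 with a bond order of 1.40 and O1-C10 with a bond order of 1.58. The two remaining bonds on my list show C8-O7 with a bond order of 1.69 and O6-C4 with a bond order of 2.11.

How far along is the saddle point, then? The two forming bonds have made 22% of their change in bond order on average. At the transition state, O1-C8 and C4-O7 are about equally far along, and along the path O1-C8 and C4-O7 change together. The blind forecast that the transition state would be early holds: the saddle point is early.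

Energy is the last question. Energies are given in electronic energy at ωB97M-V/def2-TZVP//B3LYP-D3(BJ)/def2-SVP in the gas phase, unless something else is named, and a barrier is counted from the complex of the two partners. I begin with the whole step, where the calculation gives a reaction energy of -25.0 kcal/mol in electronic energy between the minima at the two ends of the path at ωB97M-V/def2-TZVP//B3LYP-D3(BJ)/def2-SVP in the gas phase. Now the climb. In the calculation, on the geometries optimised at B3LYP-D3(BJ)/def2-SVP, the saddle point's and those of the minima on both sides, the barrier in electronic energy above the complex of the two partners in the gas phase comes to 6.3 kcal/mol at B3LYP-D3(BJ)/def2-SVP, 6.6 kcal/mol at B3LYP/6-31G(d), 7.1 kcal/mol at B3LYP-D3(BJ)/def2-TZVP, 10.1 kcal/mol at ωB97X-D/6-311+G(d,p) and 9.5 kcal/mol at ωB97M-V/def2-TZVP. The blind forecast of 11.0 kcal/mol for the barrier in electronic energy above the complex of the two partners at ωB97M-V/def2-TZVP//B3LYP-D3(BJ)/def2-SVP in the gas phase was 1.5 kcal/mol too high, which counts as a hit.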